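How high is the barrier of this step, and which of its several numbers do I quote?

Let us start from the drawing, before any energy: `CC/[CH:1]=[N+:6](\C)[CH2-:4].CO[C:9](C)=[CH2:5]>>CC[C@H:1]1[N:6](C)[CH2:4][C@:9](C)(OC)[CH2:5]1`. On the left, C1 carries an ethyl group and is doubly bonded to N6. N6 carries a methyl group and the formal positive charge, and it is also bonded to C4, a methylene end with the formal negative charge. In the partner, C9 carries a methyl group and a methoxy group and is doubly bonded to C5, a methylene end. On the right, C1-C5 and C4-C9 are new bonds, and C1, C5, C9, C4 and N6 make up a five-membered ring. C1-N6 drops to a single bond, and so does C5-C9.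

The step drawn here, read from left to right, is a 1,3-dipolar cycloaddition of an azomethine ylide to an alkene.

The forecaster reasoned that a dipole with only ethyl and methyl on it was electron-rich. It thought the methoxy group on C9 made the alkene electron-rich too. It judged this a poor electronic pairing that should blunt the charge transfer from dipole to alkene. The barrier should then sit above that of a plain or electron-poor alkene. For the overall change, the forecaster reasoned that two sigma bonds would replace two pi-type interactions and that the ylide would lose its charge separation. The step should therefore run strongly downhill.

We need one convention here: unless something else is named, barriers are counted from the separated molecules and given in electronic energy, in the gas phase, at ωB97M-V/def2-TZVP//B3LYP-D3(BJ)/def2-SVP.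

The calculation arrives at a 3.8 kcal/mol barrier at ωB97M-V/def2-TZVP//B3LYP-D3(BJ)/def2-SVP in the gas phase, in electronic energy, above the separated molecules.

The blind forecast of 16.0 kcal/mol for the barrier in electronic energy above the separated molecules at ωB97M-V/def2-TZVP//B3LYP-D3(BJ)/def2-SVP in the gas phase lies 12.2 kcal/mol over the calculated value.

Zero-point energy is the next term, and with it the step has a 5.3 kcal/mol barrier at ωB97M-V/def2-TZVP//B3LYP-D3(BJ)/def2-SVP in the gas phase, in electronic energy with zero-point energy, above the separated molecules. Enthalpy comes next, with a 4.6 kcal/mol barrier at ωB97M-V/def2-TZVP//B3LYP-D3(BJ)/def2-SVP in the gas phase, in enthalpy, above the separated molecules.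

The next kind of barrier is the one that enters a rate constant: the thermodynamic cost of reaching the saddle point at a given temperature.

The harmonic treatment yields an 18.4 kcal/mol barrier at ωB97M-V/def2-TZVP//B3LYP-D3(BJ)/def2-SVP in the gas phase, in free energy (harmonic, 1 atm), above the separated molecules. The Grimme treatment of the low modes yields an 18.8 kcal/mol barrier at ωB97M-V/def2-TZVP//B3LYP-D3(BJ)/def2-SVP in the gas phase, in free energy (low modes after Grimme, 1 atm), above the separated molecules. The standard state is the last choice, and the harmonic treatment then gives a 16.5 kcal/mol barrier at ωB97M-V/def2-TZVP//B3LYP-D3(BJ)/def2-SVP in the gas phase, in free energy (harmonic, 1 M), above the separated molecules. With the Grimme low modes, the answer to your question in this kind of energy is a 16.9 kcal/mol barrier at ωB97M-V/def2-TZVP//B3LYP-D3(BJ)/def2-SVP in the gas phase, in free energy (low modes after Grimme, 1 M), above the separated molecules.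

Now for where the step leads. The step has a -53.3 kcal/mol reaction energy at B3LYP-D3(BJ)/def2-SVP in the gas phase, in electronic energy, between the minima at the two ends of the path. Its path shows a -61.8 kcal/mol reaction energy at ωB97M-V/def2-TZVP//B3LYP-D3(BJ)/def2-SVP in the gas phase, in electronic energy, between the minima at the two ends of the path. The calculation also finds a -72.7 kcal/mol reaction energy at ωB97M-V/def2-TZVP//B3LYP-D3(BJ)/def2-SVP in the gas phase, in electronic energy, between the separate, relaxed molecules of the two sides.

The blind forecast of -50.0 kcal/mol for the reaction energy in electronic energy between the separate, relaxed molecules of the two sides at ωB97M-V/def2-TZVP//B3LYP-D3(BJ)/def2-SVP in the gas phase lies 22.7 kcal/mol over the calculated value.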